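What happens in this step, and how high is its barrier?

Start with the groups that sit on and next to the reacting atoms, as drawn in `[H]/N=[C:2](\[NH:8][C:4](=C)N)[NH:7]C>>[H]/N=[C:2](\[NH-:8])[N@H+:7](C)[C:4](=C)N`. Its class: steps of two public data sets, computed anew, in which bonds between the same elements form, break and change their order in the same pattern.

The reactant is a single neutral molecule, a guanidine with C2 as its carbon. Three nitrogens are attached to C2. One of them carries no label: it is doubly bonded to C2 and bears one hydrogen. N7 bears one hydrogen and a methyl group. N8 bears one hydrogen and is also bonded to C4. C4 carries an amino group and is doubly bonded to a methylene end. N7 and N8 are therefore both neighbours of C2, and C2 is the one atom between them.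

The step takes C4, with its amino group and its methylene end, from N8 to N7. The new bond N7-C4 forms, and the bond N8-C4 breaks. At the saddle point the reacting atoms N7, C2, N8 and C4 form a ring of four atoms. The bonds N7-C2 and N8-C2 are drawn single on both sides of the arrow, and the double bond from C2 to the unlabelled nitrogen is drawn on both sides too. No hydrogen changes its place.

What is new in the product is the link between N7 and C4. N7 now bears four different groups, is drawn as a stereocentre and has a formal positive charge. N8 is left with C2 and its hydrogen, and it has a formal negative charge.

Counted from the minimum at the reactant end of the path: electronic energies, gas phase, geometries from B3LYP-D3(BJ)/def2-SVP throughout. The barrier of this step: 64.7 kcal/mol at M06-2X/def2-TZVP; 63.1 kcal/mol at ωB97M-V/def2-TZVP; the move, -1.6 kcal/mol. Of its class 59 steps are computed alike: for them that move has a median of -0.1 kcal/mol, and eight of ten lie between -1.8 kcal/mol and +0.6 kcal/mol: this step lies inside that span. Between M06-2X/def2-TZVP and ωB97M-V/def2-TZVP the class's median move is small, -0.1 kcal/mol: on a next step of this class computed alike it is the allowance that counts: 1.7 kcal/mol around the barrier at M06-2X/def2-TZVP with the median added, as in eight of ten or more of these steps. For this step too the sum came within the allowance: 64.6 kcal/mol, 1.5 kcal/mol from its barrier at ωB97M-V/def2-TZVP; with nothing added the two barriers lie 1.6 kcal/mol apart; this step is one of the 59 steps counted.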